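The bonds to make and to change can be read off the drawn reaction, `CS(=O)(=O)[N:8]=[N+:4]=[N-:2].Brc1ccc(C[C:6]#[CH:7])cc1>>CS(=O)(=O)[n:8]1[n:4][n:2][c:6](Cc2ccc(Br)cc2)[cH:7]1`. N8-C7 forms and N2-C6 forms, and these are the two new bonds. By the computed bond orders, N4-N2 and C7-C6 go down in order. As drawn, from left to right, this step is a 1,3-dipolar cycloaddition of an azide to an alkyne.

The azide `CS(=O)(=O)[N:8]=[N+:4]=[N-:2]` brings the three nitrogens N8, N4 and N2 in a row. N4 carries the formal plus charge and N2 the formal minus charge. N2 is the open end of that chain and bears no substituent. N8, at the other end, bears the methanesulfonyl group, whose sulfur holds two oxygens and a methyl group. The alkyne `[CH:7]#[C:6]Cc1ccc(Br)cc1` brings C6 and C7, joined by the triple bond. C7 is the terminal carbon and bears one hydrogen. C6 bears a methylene group, and that methylene is attached to a benzene ring with a bromine in the para position.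

Each end of the azide chain goes to one end of the alkyne: N8 to C7, and N2 to C6. The nitrogen with the sulfonyl group is thus joined to the carbon with the hydrogen, and the nitrogen with no substituent is joined to the carbon with the methylene group. Neither molecule gives up an atom, and every atom of both partners is found in the product `CS(=O)(=O)[n:8]1[cH:7][c:6](Cc2ccc(Br)cc2)[n:2][n:4]1`. That product holds a new five-membered ring of three nitrogens and two carbons. Walking round this ring from the sulfonyl group's nitrogen, one meets N8, N4, N2, C6 and C7, and then N8 again. The substituents keep their places as drawn: the methanesulfonyl group on N8, the hydrogen on C7, and the bromobenzyl arm on C6. The sulfur-nitrogen bond, the carbon-bromine bond and the benzene ring appear unchanged on both sides of the arrow. The two reacting ends of the azide thus differ as drawn, and so do the two carbons of the alkyne.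

At B3LYP-D3(BJ)/def2-SVP in the gas phase: electronic energies, counted from the complex of the two partners; a bond's progress is the share made of its change in Wiberg bond order between the path's two ends. 25.0 kcal/mol up to the saddle point, -58.3 kcal/mol from end to end of the path. At the saddle point N8-C7 measures 2.16 Å (bond order 0.29) and N2-C6 measures 2.22 Å (bond order 0.29). On the mean the two forming bonds have come 23% of their way at the saddle point; the 145 steps of its class computed alike show a median of 22%, eight of ten between 21% and 24%: this step lies at the upper edge of that span, within a point of its end. Cut in two at their median reaction energy, -66.6 kcal/mol, these steps stand so: the more downhill half has its saddle points at a median of 21%, the other half at 22%: within a point of each other: in this class the two halves do not part; this step is of the less downhill half. Its class beside two others computed alike, in the order of their median reaction energies; each gives that median and the median of how far the bonds have come at the saddle points: this step's class, 145 steps: -66.6 kcal/mol, 22%; a transfer of two hydrogens from an amine borane to an imine, 36 steps: -19.1 kcal/mol, 38%; a [1,7]-sigmatropic hydrogen shift, 67 steps: -3.7 kcal/mol, 49%. Within 2 points of the median of this step's class: there lie eight of ten or more of its steps, and so much a next step of the class has to allow for.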